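`COC(=O)[C:8]1=[C:9](c2ccco2)[CH2:1][C:6](=O)[O:3][CH2:7]1`

A: Start with the ring as drawn. C8 carries the methyl ester group and C9 carries the furan ring, and a double bond joins these two carbons. C7 is a methylene group bonded to C8 and to the ring oxygen O3. C1 is a methylene group bonded to C9 and to the carbonyl carbon C6.

B: And the step itself?

A: As drawn, it is `COC(=O)[C:8]1=[C:9](c2ccco2)[CH2:1][C:6](=O)[O:3][CH2:7]1>>COC(=O)[C:8]([C:9](c1ccco1)=[CH2:1])=[CH2:7].O=[C:6]=[O:3]`. As drawn, from left to right, this step is a retro-hetero-Diels-Alder loss of carbon dioxide from a 3,6-dihydro-2-pyranone to a diene.

B: Which bonds are involved?

A: C1-C6 breaks and C7-O3 breaks, and C6 leaves with O3 as carbon dioxide. C1-C9 rises to a double bond, C8-C7 rises to a double bond, C6-O3 rises to a double bond, and C9-C8 drops to a single bond. The diene keeps the ester on C8 and the furan on C9.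

B: What would one expect from the structures alone?

A: The forecaster reasoned that the split would offer little electronic driving force. It thought that conjugation of the new diene with the ester and the furan would lower the barrier a little.

B: And which bond should go first?

A: The forecaster argued that C7-O3 would lead. It reasoned that stretching this bond would put electron density on O3, and it expected positive character at C7 to spread over C8, C9 and the furan. Breaking C1-C6 first should put cationic character on C6 with no such relief. The forecaster pictured a single concerted event with the transition state roughly midway.

B: Then let us turn to the calculation. What are the conventions?

A: Barriers are counted from the minimum at the reactant end of the path; unless something else is named they are given in electronic energy, in the gas phase, at B3LYP-D3(BJ)/def2-SVP. Also, the bond orders are of Wiberg's kind, in the IAO basis and the charges are IAO charges.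

B: Where do C1-C6 and C7-O3 stand at the opening of the stretch?

A: 3% into the stretch of the path in which the bonds change, the electronic energy at B3LYP-D3(BJ)/def2-SVP in the gas phase stands at 12.7 kcal/mol above the minimum at the reactant end of the path; C1-C6 is 1.53 Å long (bond order 0.94), C7-O3 is 1.61 Å long (0.83).

B: How high is the climb?

A: The climb comes out as a barrier of 37.6 kcal/mol in electronic energy above the minimum at the reactant end of the path at B3LYP-D3(BJ)/def2-SVP in the gas phase. Beside it stands a barrier of 43.3 kcal/mol in electronic energy above the minimum at the reactant end of the path at ωB97M-V/def2-TZVP//B3LYP-D3(BJ)/def2-SVP in the gas phase. The blind forecast of 40.0 kcal/mol for the barrier in electronic energy above the minimum at the reactant end of the path at B3LYP-D3(BJ)/def2-SVP in the gas phase was 2.4 kcal/mol too high.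

B: Where does the transition state lie?

A: The transition state lies at 54% of the stretch of the path in which the bonds change. On position, the blind forecast that the transition state would be central holds: judged by how far the bond changes have come, the transition state is central.

B: Do the two bonds change together or one after the other?

A: C7-O3 reaches half of its change at 37% of the stretch of the path in which the bonds change, while C1-C6 reaches half of its change at 65% of that stretch. For the sequence, the blind forecast that C7-O3 would change before C1-C6 along the path holds: along the path C1-C6 lags behind C7-O3.

B: How many stages does the path have?

A: The forecast that the path would run in one stage holds: the path runs in one stage.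

B: Where do C1-C6 and C7-O3 stand at the close of the stretch?

A: 97% into the stretch of the path in which the bonds change, the electronic energy at B3LYP-D3(BJ)/def2-SVP in the gas phase stands at 20.1 kcal/mol above the minimum at the reactant end of the path; C1-C6 is 2.31 Å long (bond order 0.10), C7-O3 is 2.56 Å long (0.02). At 97% of that stretch the path is not yet at its end: the energy there lies 22.8 kcal/mol above the minimum at the product end of the path. The calculation gives a reaction energy of -2.7 kcal/mol in electronic energy between the minima at the two ends of the path at B3LYP-D3(BJ)/def2-SVP in the gas phase.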